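`N#Cc1ccc([N:3]=[N+:4]=[N-:6])cc1.C[C:5]([N+](=O)[O-])=[CH2:8]>>C[C@@:5]1([N+](=O)[O-])[N:6]=[N:4][N:3](c2ccc(C#N)cc2)[CH2:8]1`

`C[N:3]=[N+:4]=[N-:6].C[C:5]([N+](=O)[O-])=[CH2:8]>>C[N:3]1[N:4]=[N:6][C@:5](C)([N+](=O)[O-])[CH2:8]1`

One class holds both reactions shown: taken from left to right as drawn, either one is a 1,3-dipolar cycloaddition of an azide to an alkene.

One change separates the two structures: the group on N3 is 4-cyanophenyl in the 4-cyanophenyl member and methyl in the methyl member. Left-hand side, both members: an azide with the nitrogen chain N3, N4, N6, plus one alkene, whose C5 carries a methyl group and a nitro group and is double-bonded to the methylene end C8. Right-hand side, both members: a single molecule with a ring of five atoms, running N3, N4, N6, C5, C8. New bonds: N3-C8 forms, and N6-C5 forms. No pair of labelled atoms joined on the left is separated on the right. What goes is one bond out of each of two double bonds: N3-N4 drops to a single bond, and C8-C5 drops to a single bond. The formal charges on N4 and N6 are gone as well. The varied group sits directly on N3, an atom whose bonds change, on both sides: on the end nitrogen of the azide at left, on a ring nitrogen at right. In the 4-cyanophenyl member a phenyl carbon is bonded to N3, and the cyano group stands para to that carbon, further off. In the methyl member the methyl carbon is bonded to N3.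

Reaction energies are ranked with their signs, the more negative being the lower, and not ranked at 1.0 kcal/mol or less apart; one definition serves both members: right-hand side less left-hand side, taken between the separate, relaxed molecules of the two sides; the four numbers rest on the structures optimised at B3LYP-D3(BJ)/def2-SVP, on which the harmonic frequencies are computed at the same level; the reaction energies compared come from the single level B3LYP-D3(BJ)/def2-SVP, for the gas phase; a molecule's zero-point-corrected energy takes in, beside the electronic energy, the energy that its harmonic vibrations keep at absolute zero. The reaction energies in electronic energy are -27.0 kcal/mol (the 4-cyanophenyl member) and -28.2 kcal/mol (the methyl member); the two differ by 1.2 kcal/mol, with the methyl member the lower. For the reaction energy in the zero-point-corrected energy the calculation returns -23.3 kcal/mol for the 4-cyanophenyl member and -24.2 kcal/mol for the methyl member: a difference of 0.9 kcal/mol, too close to call. The difference, the methyl member's reaction energy less the 4-cyanophenyl member's, is what a formal exchange would cost or give: the methyl member's reaction forwards together with the 4-cyanophenyl member's backwards. Between electronic energy and the zero-point-corrected energy the shifts in reaction energy are +3.7 kcal/mol for the 4-cyanophenyl member, +4.0 kcal/mol for the methyl member; that takes the difference from -1.2 kcal/mol to -0.9 kcal/mol: a change of 0.3 kcal/mol. Within the class (490 counted pairs from 505 reactions), a reaction energy shifts by 4.1 kcal/mol in the median, a difference by 0.2 kcal/mol (sizes only); eight in ten differences change by 0.4 kcal/mol at most; for the 350 pairs that can be ranked in electronic energy, the ranking in the zero-point-corrected energy is the same in 336, reversed in none and too close to call in 14; this pair is part of that count. If the pair is a new one of this class, the difference in the zero-point-corrected energy can be put equal to the one in electronic energy, a rule that is off by 0.4 kcal/mol or less eight times out of ten; of the 350 ranked pairs the ranking survives in 336; the 0.2 kcal/mol of a difference compares with 4.1 kcal/mol for a reaction energy on its own: at least double; whether the harmonic treatment is right in itself, these counts do not say. Held against that rule, this pair's difference changes by 0.3 kcal/mol, within the rule's 0.4 kcal/mol; and a ranking is possible in electronic energy (the methyl member lower) but not in the zero-point-corrected energy.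

How often such an estimate holds was counted on some computed cases of the class; for further cases it may hold less often.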